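The question: which bonds change in `Br[C:8]#[N+:7][O-:1].CN(C)C(=O)[C:2]#[N:5]>>CN(C)C(=O)[c:2]1[o:1][n:7][c:8](Br)[n:5]1`, and how high is the barrier of this step?

The step drawn here, read from left to right, is a 1,3-dipolar cycloaddition of a nitrile oxide to a nitrile.

Two bonds have to be made: C8-N5 and O1-C2. Each of them joins an atom of one molecule to an atom of the other. The list of bonds to be broken outright is empty, as every pair of atoms joined in a reactant stays joined in the product. C8-N7 and N5-C2 are drawn as triple bonds in the reactants and appear as ring bonds in the product. N7-O1 is drawn as a single bond in the nitrile oxide, and O1 stays attached to N7.

The nitrile oxide is a small molecule with four atoms in one chain: bromine, C8, N7 and O1. Bromine sits on C8, and C8 is triply bonded to N7. N7 carries a positive formal charge and O1, at the end of the chain, a negative one. The reacting atoms of this molecule are C8 and O1, the two ends of the chain C8, N7, O1.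

The nitrile partner offers the cyano group, C2 and N5. N5 is the terminal atom and bears no substituent. C2 bears the carbonyl carbon of the dimethylamide group, whose nitrogen carries two methyl groups and stands two bonds from C2.

The pairing as drawn puts the brominated carbon C8 on the nitrogen N5, and the oxygen O1 on C2, the carbon with the amide. At the saddle point the reacting atoms O1, N7, C8, N5 and C2 form a ring of five atoms.

The product is an oxadiazole, a ring of five atoms with both formal charges gone, in which C8 now bears bromine and N5, and C2 bears the dimethylamide group and O1.

B3LYP-D3(BJ)/def2-SVP for energies, geometries and harmonic frequencies alike, ideal gases at 298.15 K and 1 atm each; in this class two molecules meet at the saddle point, and barriers count from the separated molecules. A Gibbs free energy of activation adds to the electronic barrier the changes in zero-point energy, thermal enthalpy and, times minus the temperature, entropy. 7.1 kcal/mol in electronic energy, 19.4 kcal/mol in free energy: a correction of +12.3 kcal/mol. By itself the entropy term is +12.5 kcal/mol: two molecules that moved freely are one unit at the saddle point, and that motion is now vibration. In the 56 reactions counted for this class the median correction is +12.7 kcal/mol, four in five from +11.7 kcal/mol to +13.6 kcal/mol; here it lies inside that range. What to try on a further reaction of the class: add 12.7 kcal/mol, allow a margin of 1.0 kcal/mol; at least four cases in five stayed inside that. For this reaction the sum is 19.8 kcal/mol, the computed barrier 19.4 kcal/mol: a gap of 0.4 kcal/mol, inside the margin.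

How often such an estimate holds was counted on some computed cases of the class; for further cases it may hold less often.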